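Notes on what sits at the reacting atoms in `COC[C:9]#[N+:7][N-:1]C.c1csc([CH:2]=[O:8])c1>>COC[C:9]1=[N:7][N:1](C)[C@H:2](c2cccs2)[O:8]1`: a methoxymethyl group on C9, a methyl group on N1, and on C2 a hydrogen and a thiophene ring, attached through the ring carbon next to sulfur. The step drawn here, read from left to right, is a 1,3-dipolar cycloaddition of a nitrile imine to a carbonyl group. The nitrile imine `C[N-:1][N+:7]#[C:9]COC` is a chain running C9, N7, N1, drawn with a triple bond between C9 and N7, a formal plus charge on N7 and a formal minus charge on N1. Its partner `[O:8]=[CH:2]c1cccs1` is the aldehyde of thiophene, with C2 double-bonded to O8. Two bonds form: C9-O8 joins the nitrile carbon to the carbonyl oxygen, and N1-C2 joins the methylated nitrogen to the carbonyl carbon. O8-C2 drops to a single bond, and C9-N7 is drawn double in the product. The product `COC[C:9]1=[N:7][N:1](C)[C@H:2](c2cccs2)[O:8]1` has a new five-membered ring of C9, N7, N1, C2 and O8 and carries no formal charges. C2 is now a stereocentre bearing N1, O8, hydrogen and the thiophene ring, and C9 bears O8 beside its methoxymethyl group. The geometries come from B3LYP-D3(BJ)/def2-SVP; the barriers, electronic energies in the gas phase, count from the separated molecules. Between B3LYP-D3(BJ)/def2-SVP and B3LYP-D3(BJ)/def2-TZVP this step's barrier moves by +4.2 kcal/mol: from 2.2 kcal/mol to 6.4 kcal/mol. The median move among 60 steps of its class computed alike is +3.5 kcal/mol; between +2.4 kcal/mol and +5.1 kcal/mol fall eight of ten moves: this step lies inside that span. For a next step computed alike, put the B3LYP-D3(BJ)/def2-TZVP barrier at the B3LYP-D3(BJ)/def2-SVP barrier plus the class's median, allowance 1.6 kcal/mol: for eight of ten or more of the counted steps the allowance was enough. By themselves this step's two barriers differ by 4.2 kcal/mol; counting the median in, the sum is 5.7 kcal/mol, the distance 0.7 kcal/mol: within the allowance. This step does not belong to the 60 steps counted.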